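Across `C[C:7](=O)[O:4]/[C:1](C)=[CH:8]\[C:3](c1ccccc1)=[O:5]>>C[C:7](=O)[O:5]/[C:3](c1ccccc1)=[CH:8]\[C:1](C)=[O:4]`, the bond to make is O5-C7 and the bond to break is O4-C7, and the acetyl group passes from one oxygen to the other. The starting molecule is an ester of acetic acid whose alcohol part is an enol. C7 is the acetyl carbon, with its own methyl group and its own carbonyl oxygen, and it is joined to O4. O4 sits on C1, which also bears a methyl group and is double-bonded to C8. C8 carries one hydrogen. On its other side C8 is joined to C3, a ketone carbon that bears a phenyl ring and the carbonyl oxygen O5. In the reactant O5 has no bond to any atom but C3. In the same step C1-O4 rises to a double bond and O5-C3 drops to a single bond, while C3-C8 rises to a double bond and C8-C1 drops to a single bond. In the product O5 bears the acetyl group, C3 is an alkene carbon holding O5 and the phenyl ring, and C1 is a ketone carbon holding O4 and the methyl group.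

This reaction's class has a card (the numbers of one class's reactions, counted together), which rests on 35 reactions of our own computing; each is, as drawn, a 1,5-shift of an acyl group between the two oxygens of an enol ester of a 1,3-dicarbonyl compound; without exception they start from an enol formate, acetate or other ester formed at the acetyl group of a 1,3-diketone, or an enol acetate formed at the formyl group of a 3-oxoaldehyde; each holds 14 to 23 non-hydrogen atoms in all. The level is ωB97M-V/def2-TZVP//B3LYP-D3(BJ)/def2-SVP in the gas phase, the energies are electronic, and a barrier counts from the minimum at the reactant end of the path. With 14.5 kcal/mol as their median, eight of ten of the card's barriers fall between 12.4 kcal/mol and 16.6 kcal/mol. With each member left out in turn, the median of the others misses its barrier by 1.1 kcal/mol on the mean and comes within two kcal/mol for 77% of them. For this reaction, left out of the count, the card says 14.5 kcal/mol. This reaction's barrier from the calculation itself is 13.6 kcal/mol. Against the card's middle eight tenths this barrier lies inside the span. The estimate came out 0.9 kcal/mol too high, a miss about as large as the card's mean error of 1.1 kcal/mol. At the saddle point, O5-C7: between 1.67 Å and 1.78 Å in eight of ten of the card's reactions, 1.75 Å by the card's estimate, 1.73 Å in the calculation; O4-C7: between 1.68 Å and 1.80 Å in eight of ten of the card's reactions, 1.76 Å by the card's estimate, 1.74 Å in the calculation.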